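`CO[B:2](OC)[CH2:7][C:8](COC(C)=O)=[O:3]`

Notes to self on the boron step. B2 carries two methoxy groups and sits on the methylene carbon C7. C7 is joined to the carbonyl carbon C8, and C8 bears O3 and an acetoxymethyl group. The reaction as drawn: `CO[B:2](OC)[CH2:7][C:8](COC(C)=O)=[O:3]>>CO[B:2](OC)[O:3][C:8](COC(C)=O)=[CH2:7]`. As drawn, from left to right, this step is a 1,3-shift of boron from carbon to oxygen in an alpha-boryl ketone. B2-O3 forms and B2-C7 breaks, while C7-C8 rises to a double bond and C8-O3 drops to a single bond.

The forecaster pictured B2 moving from C7 to O3 in one concerted move. The forecaster reasoned that the two methoxy groups would donate into the empty p orbital of boron. It reasoned that the weakened Lewis acidity should push the barrier up somewhat. It expected the new carbon-carbon double bond to be weaker than the lost carbonyl. The forecaster argued that a much stronger boron-oxygen bond in place of the boron-carbon bond should outweigh that loss. It concluded that the reaction energy should be clearly negative.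

For the energies, what follows is electronic energy at ωB97M-V/def2-TZVP on geometries from B3LYP-D3(BJ)/def2-SVP in the gas phase wherever nothing else is named, with each barrier counted from the reactant at its lowest located minimum. The calculation sets the saddle point at a barrier of 29.6 kcal/mol in electronic energy above the reactant at its lowest located minimum at ωB97M-V/def2-TZVP//B3LYP-D3(BJ)/def2-SVP in the gas phase. The blind forecast of 24.0 kcal/mol for the barrier in electronic energy above the reactant at its lowest located minimum at ωB97M-V/def2-TZVP//B3LYP-D3(BJ)/def2-SVP in the gas phase lies 5.6 kcal/mol under the calculated value.

Now the kinds of energy, one rung at a time. With zero-point energy included, the step stands at a barrier of 27.4 kcal/mol in electronic energy with zero-point energy above the reactant at its lowest located minimum at ωB97M-V/def2-TZVP//B3LYP-D3(BJ)/def2-SVP in the gas phase. The enthalpy of activation is the enthalpy difference between the saddle point and the reactant, meaning the electronic difference corrected for zero-point energy and for thermal motion at the chosen temperature. The next rung is a barrier of 27.4 kcal/mol in enthalpy above the reactant at its lowest located minimum at ωB97M-V/def2-TZVP//B3LYP-D3(BJ)/def2-SVP in the gas phase. One rung on comes a barrier of 27.1 kcal/mol in free energy (harmonic, 1 atm) above the reactant at its lowest located minimum at ωB97M-V/def2-TZVP//B3LYP-D3(BJ)/def2-SVP in the gas phase. Changing the treatment of the low modes and the standard state gives a barrier of 27.4 kcal/mol in free energy (low modes after Grimme, 1 M) above the reactant at its lowest located minimum at ωB97M-V/def2-TZVP//B3LYP-D3(BJ)/def2-SVP in the gas phase.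

Next, the same structures under other levels. Side by side, the barrier in electronic energy above the reactant at its lowest located minimum in the gas phase, always with the saddle point and the minima on both sides as optimised at B3LYP-D3(BJ)/def2-SVP, comes to 33.0 kcal/mol at B3LYP-D3(BJ)/def2-SVP, 30.3 kcal/mol at B3LYP/6-31G(d), 31.2 kcal/mol at M06-2X/6-311+G(d,p), 33.3 kcal/mol at ωB97X-D/6-311+G(d,p) and 29.6 kcal/mol at ωB97M-V/def2-TZVP. Taking one of these singly, going from B3LYP-D3(BJ)/def2-SVP to B3LYP/6-31G(d)//B3LYP-D3(BJ)/def2-SVP, in electronic energy in the gas phase, lowers the barrier, counted from the reactant at its lowest located minimum, by 2.7 kcal/mol.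

Solvent comes at the end of the list. Going from the gas phase to a conductor-like polarizable continuum model of acetonitrile at B3LYP-D3(BJ)/def2-SVP, in electronic energy, lowers the barrier, counted from the reactant at its lowest located minimum, by 1.4 kcal/mol. On to the other solvent, where going from the gas phase to a conductor-like polarizable continuum model of toluene at B3LYP-D3(BJ)/def2-SVP, in electronic energy, moves the barrier, counted from the reactant at its lowest located minimum, by 0.8 kcal/mol, which counts as about the same.

That leaves where the step leads. The step has a reaction energy of -10.8 kcal/mol in electronic energy between the minima at the two ends of the path at ωB97M-V/def2-TZVP//B3LYP-D3(BJ)/def2-SVP in the gas phase. It also shows a reaction energy of -8.1 kcal/mol in electronic energy between the separate, relaxed molecules of the two sides at ωB97M-V/def2-TZVP//B3LYP-D3(BJ)/def2-SVP in the gas phase. The blind forecast of -19.0 kcal/mol for the reaction energy in electronic energy between the separate, relaxed molecules of the two sides at ωB97M-V/def2-TZVP//B3LYP-D3(BJ)/def2-SVP in the gas phase lies 10.9 kcal/mol under the calculated value.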